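Two bonds have to be made in `FC(F)(F)[C:8]#[N+:1][O-:9].COC(=O)[C:4](F)=[CH2:3]>>COC(=O)[C@:4]1(F)[O:9][N:1]=[C:8](C(F)(F)F)[CH2:3]1`: C8-C3 and O9-C4. No bond breaks outright. What gives way is bond order already in the partners: C8-N1, drawn as a triple bond, drops to a double bond, and C3-C4 drops to a single bond.

As a synthetic chemist I start with what each partner brings. The nitrile oxide is a chain of C8, N1 and O9, with a trifluoromethyl group on C8, a formal plus charge on N1 and a formal minus charge on O9. Its two reacting ends are C8 and O9, with N1 between them. The alkene has two hydrogens on C3, while C4 bears a fluorine and the methyl ester group.

The product as drawn settles the orientation: C8 joins the methylene end C3, and O9 joins C4, the carbon with the fluorine and the ester. That closes a five-membered ring, an isoxazoline, running O9, N1, C8, C3, C4 and back to O9. The formal charges are gone in the product, and N1 stays bonded to O9. C8 keeps its trifluoromethyl group and is now the carbon of the ring's carbon-nitrogen double bond. C3 is a ring methylene. C4 has four different neighbours, namely fluorine, the ester carbon, O9 and C3, and the product is drawn with one fixed configuration there.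

Both new bonds belong to the same step. At the saddle point the ester carbonyl group is s-cis to the C3-C4 double bond, and the reacting atoms form a ring of five atoms: C8, N1, O9, C4 and C3. How high is the barrier for this step?

Energies are electronic, at B3LYP-D3(BJ)/def2-SVP; the barrier is counted from the complex of the two partners; each number in a solvent rests on single points at the gas-phase geometries and is set against the gas phase; 0.5 kcal/mol or less counts as about the same. The calculation gives this step a barrier of 13.0 kcal/mol in the gas phase. In acetonitrile the conductor-like model lowers the barrier by 1.8 kcal/mol and SMD lowers it by 2.4 kcal/mol. In toluene the conductor-like model lowers the barrier by 1.0 kcal/mol and SMD lowers it by 1.2 kcal/mol. Acetonitrile leaves the barrier 0.8 kcal/mol below where toluene leaves it, both in the conductor-like model. Charges are IAO charges. The labelled atoms are C8, N1 and O9 of the nitrile oxide and C3 and C4 of the alkene, and at them C8-C3 and O9-C4 form, C8-N1 drops to a double bond and C3-C4 drops to a single bond. At the transition state the labelled atoms bear 0.12 e less charge, signs aside, than at the reactant end of the path. Of every 100 steps computed alike whose labelled atoms bear over 0.10 e less charge, signs aside, at the transition state, acetonitrile in the conductor-like model lowers the barrier in 31, leaves it about the same in 36 and raises it in 33: this step is one of the 31 with the lower barrier; in SMD acetonitrile lowers this step's barrier.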